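`NC(=O)[C@@H:3]1[O:4][CH2:7]1`

What happens to a hydrogen shift that opens an epoxide when you swap the group on C3? Take the two rings with me. The carbamoyl member starts from `NC(=O)[C@H]1CO1` and the methyl member from `C[C@H]1CO1`; the whole change for the former is `NC(=O)[C@@H:3]1[O:4][CH2:7]1>>NC(=O)[CH2:3][O+:4]=[CH-:7]`. Each reactant is a three-membered ring of two carbons and one oxygen. Where does the varied group sit? It sits on C3, an atom that takes part directly: C3-H7 forms there, and C3-C7 breaks there. C7-H7 breaks at the neighbouring carbon, and H7 moves across to C3. The product as drawn is an open chain with a formal positive charge on O4 and a formal negative charge on C7.

You now have three questions. How high is each barrier? How far has each bond come at the saddle point? Where does the step end?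

Before any energy, note the convention: barriers are counted from the minimum at the reactant end of the path; unless something else is named they are given in electronic energy, in the gas phase, at ωB97M-V/def2-TZVP//B3LYP-D3(BJ)/def2-SVP. In the calculation, from the methyl member to the carbamoyl member the barrier in electronic energy above the minimum at the reactant end of the path at ωB97M-V/def2-TZVP//B3LYP-D3(BJ)/def2-SVP in the gas phase goes up by 1.3 kcal/mol, from 77.9 kcal/mol to 79.2 kcal/mol.

Now look at the transition states, and again a convention is needed: by bond order is meant the Wiberg bond order in the IAO basis, at B3LYP-D3(BJ)/def2-SVP. The group stands on C3. The bonds to ask about at that atom are C3-H7 and C3-C7. For one ring, C3-H7 and C3-C7 are about equally far along at the transition state of the carbamoyl member. For the other, at the transition state of the methyl member, C3-H7 and C3-C7 are about equally far along. What about the two bonds that hold H7? Here at the transition state of the carbamoyl member, C7-H7 and C3-H7 are about equally far along, and at the transition state of the methyl member, C7-H7 and C3-H7 are about equally far along. Set side by side, the two members are about the same in the mean share of their change in bond order that the three forming and breaking bonds have made, the share of its change in bond order that C3-H7 has made, the share of its change in bond order that C7-H7 has made, the share of its change in bond order that C3-C7 has made and the synchronicity, all at the transition state. As for the place on the path, the transition state is late in both members.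

And the end of the step? Computed for the two open-chain products, the reaction energy in electronic energy between the minima at the two ends of the path at ωB97M-V/def2-TZVP//B3LYP-D3(BJ)/def2-SVP in the gas phase for the carbamoyl member, 49.0 kcal/mol, is higher than that for the methyl member, 46.5 kcal/mol.

You can also look at the barriers at the level of the geometries themselves. The carbamoyl member has an 81.1 kcal/mol barrier in electronic energy above the minimum at the reactant end of the path at B3LYP-D3(BJ)/def2-SVP in the gas phase for the carbamoyl member. The methyl member has an 80.3 kcal/mol barrier in electronic energy above the minimum at the reactant end of the path at B3LYP-D3(BJ)/def2-SVP in the gas phase for the methyl member.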